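`O=[N+]([O-])c1cccc([C:1]#[N+:3][S-:5])c1.CS[CH:9]=[CH2:4]>>CS[C@H:9]1[C:1](c2cccc([N+](=O)[O-])c2)=[N:3][S:5][CH2:4]1`

`[CH:1]#[N+:3][S-:5].CS[CH:9]=[CH2:4]>>CS[C@H:9]1[CH:1]=[N:3][S:5][CH2:4]1`

Each of the two reactions drawn here, read from left to right, is a 1,3-dipolar cycloaddition of a nitrile sulfide to an alkene.

The single change between the two structures is the group on C1: a 3-nitrophenyl ring in the 3-nitrophenyl member, a hydrogen atom in the hydrogen member. C1 is itself a reacting atom, the carbon end of the nitrile sulfide, and the varied group therefore stands directly on an atom that gains a bond. In the 3-nitrophenyl member, the nitro group sits on the benzene ring, meta to the ring carbon joined to C1. The nitrile sulfide is a chain of three atoms, C1, N3 and S5, drawn with a triple bond between C1 and N3, a positive charge on N3 and a negative charge on S5. The partner in both members is methyl vinyl sulfide, an alkene whose C9 carries the methylthio group and whose C4 is the methylene end. Two bonds form, C1-C9 and S5-C4, and no bond is drawn as breaking. C9-C4 drops to a single bond, and C1-N3, triple in the reactant, is drawn double in the product. Each product is a neutral five-membered ring of one sulfur, one nitrogen and three carbon atoms. In this ring, S5 is bonded to N3 and C4, and C9 stands between C4 and C1. C9 is a stereocentre bearing the methylthio group, and C1 bears the varied group.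

Gaps of 1.0 kcal/mol or less are left uncalled; one set of geometries, from B3LYP-D3(BJ)/def2-SVP, serves both kinds of energy, and the harmonic frequencies come from there too; the numbers compared are barriers at B3LYP-D3(BJ)/def2-SVP in the gas phase; both members' barriers are counted from the separated molecules; 298.15 K and 1 atm, ideal gas, are the conditions of the free energies; from two separated molecules a barrier in free energy also counts the free motion that is lost when the two move as one at the saddle point, which the electronic energy leaves out.

In electronic energy the calculation gives 5.2 kcal/mol for the 3-nitrophenyl member and 5.9 kcal/mol for the hydrogen member, a gap of 0.7 kcal/mol: too close to call.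

The barriers in free energy are 19.0 kcal/mol for the 3-nitrophenyl member and 17.8 kcal/mol for the hydrogen member, a gap of 1.2 kcal/mol with the hydrogen member as the lower.

The change from electronic energy to free energy moves the 3-nitrophenyl member's barrier by +13.8 kcal/mol and the hydrogen member's by +11.9 kcal/mol; taken as the hydrogen member's barrier less the 3-nitrophenyl member's, the gap is +0.7 kcal/mol in electronic energy and -1.2 kcal/mol in free energy, a move of 1.9 kcal/mol.

With 522 pairs of 364 reactions of this class counted, the sizes of the moves have these medians: 13.0 kcal/mol for a barrier, 0.5 kcal/mol for a gap; for eight of ten gaps the move is 1.0 kcal/mol or less; of the 284 pairs whose gap is called in electronic energy, the order is kept in free energy by 229, turned round by 1 and too close to call for 54; the count holds this pair too.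

For a further pair of this class, the gap in free energy is estimated as the gap in electronic energy, plus or minus 1.0 kcal/mol in eight cases of ten; against a gap's 0.5 kcal/mol, a barrier's own median move is 13.0 kcal/mol: twice as much or more; these numbers leave aside how near the harmonic treatment comes to the truth.

Here the gap moves by 1.9 kcal/mol and so lies beyond the 1.0 kcal/mol that eight of ten keep; in electronic energy the two are too close to call; in free energy the hydrogen member has the lower barrier.

How often such an estimate holds was counted on some computed cases of the class; for further cases it may hold less often.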